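`N#C[C:6]1(C#N)[CH2:2][N:5]1c1ccc(F)cc1>>N#C[C-:6](C#N)[N+:5](c1ccc(F)cc1)=[CH2:2]`

`N#C[C:6]1(C#N)[CH2:2][N:5]1c1c(F)c(F)c(F)c(F)c1F>>N#C[C-:6](C#N)[N+:5](c1c(F)c(F)c(F)c(F)c1F)=[CH2:2]`

Each of the two reactions drawn here, read from left to right, is a ring opening of an aziridine to an azomethine ylide.

Same skeleton in both: a three-membered ring of one nitrogen and two carbons, with a pair of cyano groups on one ring carbon and a bare methylene as the other. The labels are shared too: N5 is the ring nitrogen, C2 the methylene carbon, C6 the carbon carrying the two cyano groups. For both reactions, C6-C2, the ring bond between the two carbons, breaks, and no bond forms between atoms that were unbonded. N5-C2 rises to a double bond. C6 stays attached to N5 by a single bond and keeps both cyano groups. Each product is an open three-atom chain of C2, N5 and C6: a methylene end doubly bonded to N5, which has a formal plus charge, and C6 with a formal minus charge.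

The one change is the aryl group on N5. In the 4-fluorophenyl member, a phenyl ring has a single fluorine, para to the carbon attached to N5. In the pentafluorophenyl member, all five free ring positions have fluorine: two ortho, two meta, one para. The group sits directly on N5, a reacting atom at one end of N5-C2, and it is still there in both products.

No structure is optimised anew for the other kind of energy: geometries and harmonic frequencies are those of B3LYP-D3(BJ)/def2-SVP; a gap is called only where it is larger than 1.0 kcal/mol; the numbers compared are barriers at B3LYP-D3(BJ)/def2-SVP in the gas phase; for either member a barrier is the height above the reactant at its lowest located minimum; 298.15 K and 1 atm, ideal gas, are the conditions of the free energies.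

The barriers in electronic energy are 24.4 kcal/mol for the 4-fluorophenyl member and 29.2 kcal/mol for the pentafluorophenyl member; the gap is 4.8 kcal/mol, and the lower barrier is the 4-fluorophenyl member's.

The 4-fluorophenyl member's barrier stands at 22.8 kcal/mol and the pentafluorophenyl member's at 26.9 kcal/mol in free energy: the two lie 4.1 kcal/mol apart, and the 4-fluorophenyl member has the lower barrier.

Between electronic energy and free energy the two barriers move by -1.6 kcal/mol (the 4-fluorophenyl member) and -2.3 kcal/mol (the pentafluorophenyl member); with its sign, as the pentafluorophenyl member's barrier less the 4-fluorophenyl member's, the gap reads +4.8 kcal/mol and then +4.1 kcal/mol: a move of 0.7 kcal/mol.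

Taking the counted pairs of the class together, 90 pairs of 50 reactions, barriers move by 1.6 kcal/mol in the median, gaps by 0.1 kcal/mol, each taken without its sign; in eight of ten pairs the gap moves by 0.2 kcal/mol at most; where the gap is called in electronic energy, in 16 pairs, the order holds in free energy in 14, turns in none and is too close to call in 2; the count takes in this pair too.

If a further pair of this class is in question, the gap in free energy is usually found within 0.2 kcal/mol of the gap in electronic energy; a barrier by itself moves by 1.6 kcal/mol in the median, at least twice as far as a gap (0.1 kcal/mol); none of these numbers says how accurate the harmonic treatment is.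

Worked on this pair: a move of 0.7 kcal/mol, beyond the allowance of 0.2 kcal/mol; the pair's order holds: the 4-fluorophenyl member has the lower barrier in electronic energy and in free energy.

How often such an estimate holds was counted on some computed cases of the class; for further cases it may hold less often.

With the geometries unchanged, a better level, ωB97M-V/def2-TZVP, gives electronic barriers of 32.5 kcal/mol for the 4-fluorophenyl member and 38.5 kcal/mol for the pentafluorophenyl member.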